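The alkene `[CH2:5]=[C:9](C)CC#N` has a bare methylene end at C5, while C9 carries a methyl group and a cyanomethyl group, so the cyano group stands one carbon away from C9. In the peracid `C[C:8](=[O:1])[O:4][OH:7]`, H7 sits on O7, O7 is joined to O4, and O4 is bonded to the carbonyl carbon C8, which also bears O1 and a methyl group. The whole step reads `C[C:9](CC#N)=[CH2:5].C[C:8](=[O:1])[O:4][OH:7]>>C[C@@:9]1(CC#N)[CH2:5][O:7]1.C[C:8]([OH:1])=[O:4]`. The step drawn here, read from left to right, is an epoxidation of an alkene by a peracid (the Prilezhaev reaction). As drawn, C5-O7, C9-O7 and H7-O1 form, while O7-H7 and O7-O4 break, which leaves the alkene carrying O7 and the peracid turned into `CC(=O)O`.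

The forecaster reasoned that the peracid would act as an electrophilic oxygen donor. Two alkyl groups on C9 should then make the alkene a better nucleophile and lower the barrier. The forecaster argued that the cyano group would pull some density from the double bond and cancel part of that benefit. It expected the barrier of a simple disubstituted alkene with a slight rise from the cyano group. The forecaster reasoned that a weak oxygen-oxygen bond and a carbon-carbon pi bond would be traded for two strong carbon-oxygen bonds. It expected the epoxide ring to take back part of that gain. A large net release of energy was still expected.

How high is the climb for this step? Unless something else is named, an energy here is an electronic energy at ωB97M-V/def2-TZVP on geometries from B3LYP-D3(BJ)/def2-SVP in the gas phase and a barrier is counted from the separated molecules. In the calculation the step needs a barrier of 24.0 kcal/mol at ωB97M-V/def2-TZVP//B3LYP-D3(BJ)/def2-SVP in the gas phase, in electronic energy, above the separated molecules. The blind forecast of 17.0 kcal/mol for the barrier in electronic energy above the separated molecules at ωB97M-V/def2-TZVP//B3LYP-D3(BJ)/def2-SVP in the gas phase proved 7.0 kcal/mol too low.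

The saddle point stays the same from here on, and only the kind of energy quoted moves on. With zero-point energy included, the step has a barrier of 23.7 kcal/mol at ωB97M-V/def2-TZVP//B3LYP-D3(BJ)/def2-SVP in the gas phase, in electronic energy with zero-point energy, above the separated molecules. The enthalpy of activation is the difference in enthalpy between the saddle point and the starting molecules. Here it comes out as a barrier of 23.7 kcal/mol at ωB97M-V/def2-TZVP//B3LYP-D3(BJ)/def2-SVP in the gas phase, in enthalpy, above the separated molecules. Free energy is next, and the harmonic treatment gives a barrier of 34.8 kcal/mol at ωB97M-V/def2-TZVP//B3LYP-D3(BJ)/def2-SVP in the gas phase, in free energy (harmonic, 1 atm), above the separated molecules. Treating the low modes after Grimme brings a barrier of 36.1 kcal/mol at ωB97M-V/def2-TZVP//B3LYP-D3(BJ)/def2-SVP in the gas phase, in free energy (low modes after Grimme, 1 atm), above the separated molecules. Moving to the other standard state, the harmonic treatment has a barrier of 32.9 kcal/mol at ωB97M-V/def2-TZVP//B3LYP-D3(BJ)/def2-SVP in the gas phase, in free energy (harmonic, 1 M), above the separated molecules. The Grimme treatment on that same standard state has a barrier of 34.2 kcal/mol at ωB97M-V/def2-TZVP//B3LYP-D3(BJ)/def2-SVP in the gas phase, in free energy (low modes after Grimme, 1 M), above the separated molecules.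

Now the same geometries at other levels. With the saddle point and the minima on both sides kept as optimised at B3LYP-D3(BJ)/def2-SVP, the barrier in electronic energy above the separated molecules in the gas phase comes to 12.6 kcal/mol at B3LYP-D3(BJ)/def2-SVP, 14.3 kcal/mol at B3LYP-D3(BJ)/def2-TZVP, 25.7 kcal/mol at M06-2X/6-311+G(d,p), 23.9 kcal/mol at ωB97X-D/def2-TZVP and 24.0 kcal/mol at ωB97M-V/def2-TZVP. Taken one at a time, in electronic energy in the gas phase, the change from B3LYP-D3(BJ)/def2-SVP to B3LYP-D3(BJ)/def2-TZVP//B3LYP-D3(BJ)/def2-SVP raises the barrier, counted from the separated molecules, by 1.7 kcal/mol. Next, in electronic energy in the gas phase, the change from B3LYP-D3(BJ)/def2-SVP to M06-2X/6-311+G(d,p)//B3LYP-D3(BJ)/def2-SVP raises the barrier, counted from the separated molecules, by 13.1 kcal/mol. Lastly, in electronic energy in the gas phase, the change from B3LYP-D3(BJ)/def2-SVP to ωB97X-D/def2-TZVP//B3LYP-D3(BJ)/def2-SVP raises the barrier, counted from the separated molecules, by 11.3 kcal/mol.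

Where does the step lead? The path ends at a reaction energy of -56.1 kcal/mol at ωB97M-V/def2-TZVP//B3LYP-D3(BJ)/def2-SVP in the gas phase, in electronic energy, between the minima at the two ends of the path. The same path also has a reaction energy of -56.4 kcal/mol at B3LYP-D3(BJ)/def2-SVP in the gas phase, in electronic energy, between the minima at the two ends of the path. The two sides show a reaction energy of -50.9 kcal/mol at ωB97M-V/def2-TZVP//B3LYP-D3(BJ)/def2-SVP in the gas phase, in electronic energy, between the separate, relaxed molecules of the two sides. The blind forecast of -52.0 kcal/mol for the reaction energy in electronic energy between the separate, relaxed molecules of the two sides at ωB97M-V/def2-TZVP//B3LYP-D3(BJ)/def2-SVP in the gas phase proved 1.1 kcal/mol too low, which counts as a hit.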